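I start with the drawing: `CC(=O)O[C:8]1=[CH:2][CH2:1][N:3]=[N:9][C@@H:6]1C>>CC(=O)O/[C:8]([CH:2]=[CH2:1])=[CH:6]\C.[N:3]#[N:9]`. C8 carries the oxygen of the ester group and is double-bonded to C2. C6 sits next to C8 and carries a methyl group. C1 is a plain methylene, bonded to C2 on one side and to N3 on the other. N3 and N9 share a double bond, and the ring has six atoms. Now I commit to the bond changes. C1-N3 breaks. C6-N9 breaks. C1-C2 rises to a double bond. C8-C6 rises to a double bond. C2-C8 drops to a single bond. N9-N3 rises to a triple bond.

The step drawn here, read from left to right, is a retro-Diels-Alder loss of dinitrogen from a 3,6-dihydropyridazine to a diene.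

What could anyone foresee from this? I take the forecaster's reasoning as it ran. The forecaster reasoned that cyclic azo rings of this size would lose nitrogen under mild heating. The forecaster expected a real barrier all the same. It thought the methyl group on C6 and the ester group on C8 would stabilise the developing diene character. It expected this to pull the barrier toward the low end of its range. On the driving force, the forecaster reasoned that dinitrogen was an exceptionally stable small molecule. It reasoned that the oxygen on C8 would donate into the new diene. The forecaster concluded that the products would be strongly favoured.

Now I need numbers. What follows is electronic energy at ωB97M-V/def2-TZVP on geometries from B3LYP-D3(BJ)/def2-SVP in the gas phase wherever nothing else is named, with each barrier counted from the reactant at its lowest located minimum. I begin with the bare climb, and the calculation finds an 11.7 kcal/mol barrier in electronic energy above the reactant at its lowest located minimum at ωB97M-V/def2-TZVP//B3LYP-D3(BJ)/def2-SVP in the gas phase. The blind forecast of 24.0 kcal/mol for the barrier in electronic energy above the reactant at its lowest located minimum at ωB97M-V/def2-TZVP//B3LYP-D3(BJ)/def2-SVP in the gas phase lies 12.3 kcal/mol over the calculated value.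

I go on to the next kind of energy. Zero-point energy is the vibrational energy that a molecule keeps even at absolute zero. Including it, I write down a 9.9 kcal/mol barrier in electronic energy with zero-point energy above the reactant at its lowest located minimum at ωB97M-V/def2-TZVP//B3LYP-D3(BJ)/def2-SVP in the gas phase. Enthalpy is the next stop, and there I note a 10.1 kcal/mol barrier in enthalpy above the reactant at its lowest located minimum at ωB97M-V/def2-TZVP//B3LYP-D3(BJ)/def2-SVP in the gas phase. For free energy I commit to the harmonic treatment and have a 10.1 kcal/mol barrier in free energy (harmonic, 1 atm) above the reactant at its lowest located minimum at ωB97M-V/def2-TZVP//B3LYP-D3(BJ)/def2-SVP in the gas phase. Now the low modes, where I take a 9.8 kcal/mol barrier in free energy (low modes after Grimme, 1 atm) above the reactant at its lowest located minimum at ωB97M-V/def2-TZVP//B3LYP-D3(BJ)/def2-SVP in the gas phase. Then I change the standard state. The harmonic treatment gives a 10.1 kcal/mol barrier in free energy (harmonic, 1 M) above the reactant at its lowest located minimum at ωB97M-V/def2-TZVP//B3LYP-D3(BJ)/def2-SVP in the gas phase. The low-mode treatment gives a 9.8 kcal/mol barrier in free energy (low modes after Grimme, 1 M) above the reactant at its lowest located minimum at ωB97M-V/def2-TZVP//B3LYP-D3(BJ)/def2-SVP in the gas phase.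

Where does the count start? So far it has started from the reactant at its lowest located minimum. I return to electronic energy and move the zero to the end of the path. There I count an 11.7 kcal/mol barrier in electronic energy above the minimum at the reactant end of the path at ωB97M-V/def2-TZVP//B3LYP-D3(BJ)/def2-SVP in the gas phase.

Where does the step lead? I start with a reaction energy in electronic energy between the minima at the two ends of the path at B3LYP-D3(BJ)/def2-SVP in the gas phase that comes to -31.5 kcal/mol. I then note a reaction energy in electronic energy between the minima at the two ends of the path at ωB97M-V/def2-TZVP//B3LYP-D3(BJ)/def2-SVP in the gas phase that comes to -35.4 kcal/mol. The calculation gives a reaction energy in electronic energy between the separate, relaxed molecules of the two sides at ωB97M-V/def2-TZVP//B3LYP-D3(BJ)/def2-SVP in the gas phase that comes to -37.0 kcal/mol. The blind forecast of -45.0 kcal/mol for the reaction energy in electronic energy between the separate, relaxed molecules of the two sides at ωB97M-V/def2-TZVP//B3LYP-D3(BJ)/def2-SVP in the gas phase lies 8.0 kcal/mol under the calculated value.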